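Note to self, groups straight off the drawing: `C[C:7]1=[CH:9][CH2:10][CH:6]=[C:11](Br)[CH2:3]1>>C[c:7]1[cH:9][cH:10][cH:6][c:11](Br)[cH:3]1.[H][H]`. C3 is a ring methylene flanked by C7, which bears the methyl group, and C11, which bears the bromine; C10 is the other ring methylene, flanked by C9 and C6, each with one hydrogen and no other group. The step drawn here, read from left to right, is a loss of dihydrogen from a cyclohexa-1,4-diene to an arene. The left side is one molecule, the diene `C[C:7]1=[CH:9][CH2:10][CH:6]=[C:11](Br)[CH2:3]1`, a six-membered ring with its double bonds at C9-C7 and C11-C6. The right side is two molecules: the arene `C[c:7]1[cH:9][cH:10][cH:6][c:11](Br)[cH:3]1`, a benzene ring bearing the methyl group and the bromine, and dihydrogen `[H][H]`. C10 and C3 are three bonds apart by either route round the ring. The new bond is H10-H3. H10-C10 breaks and C3-H3 breaks, which leaves C10 and C3 with one hydrogen each in the arene. Both levels are run on one set of geometries, from B3LYP-D3(BJ)/def2-SVP; the energies are electronic, in the gas phase; each reaction energy is taken between the separate, relaxed molecules of the two sides. This step's reaction energy reads 1.4 kcal/mol at B3LYP-D3(BJ)/def2-SVP and 3.9 kcal/mol at ωB97M-V/def2-TZVP, a shift of +2.5 kcal/mol. In this class, with 117 steps counted, the same change of level shifts the reaction energy by +2.7 kcal/mol in the median, by +2.3 kcal/mol to +3.5 kcal/mol in eight of ten; among those counted, this step lies inside that span. On a further step of the class, the estimate of the reaction energy at ωB97M-V/def2-TZVP is the value at B3LYP-D3(BJ)/def2-SVP plus 2.7 kcal/mol, allowing 0.8 kcal/mol, that span's farthest reach from its median; such a margin covers the move from one level to the other and says nothing of the error left at the second. This step by the rule: 1.4 kcal/mol plus 2.7 kcal/mol comes to 4.1 kcal/mol; the calculation at ωB97M-V/def2-TZVP has 3.9 kcal/mol, 0.2 kcal/mol away, inside the margin.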